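`Clc1ccc([C@H:4]2[CH:10]=[CH:7][CH2:5][CH:3]=[CH:6]2)cc1`

What must be made and what must be broken among H4-H5, H4-C4 and C5-H5? You read it off the step as drawn: `Clc1ccc([C@H:4]2[CH:10]=[CH:7][CH2:5][CH:3]=[CH:6]2)cc1>>Clc1ccc(-[c:4]2[cH:10][cH:7][cH:5][cH:3][cH:6]2)cc1.[H][H]`. The step drawn here, read from left to right, is a loss of dihydrogen from a cyclohexa-1,4-diene to an arene. The new bond is H4-H5: the right-hand side carries a free dihydrogen molecule made of those two atoms. H4-C4 and C5-H5 are the bonds that are lost. Where do these two hydrogens sit? On the left you have one molecule, a six-membered carbon ring joined by a single bond to a phenyl ring that carries chlorine para to that link. C4 is the atom of the six-membered carbon ring at the link: it bears H4 and the aryl group, and its ring neighbours are C10 and C6. C5 stands opposite C4 in the ring, between C7 and C3, and bears H5 and one further hydrogen. The double bonds as drawn are C10-C7 and C3-C6. And on the right? There are two molecules: dihydrogen and a chlorobiphenyl, with chlorine para to the link between the rings. C4 now bears no hydrogen, and C5 bears one. C4-C10, C4-C6, C7-C5 and C5-C3 gain double-bond character as ring bonds of the new arene, and C10-C7 and C3-C6 give up the double bond drawn on the left. The energies are electronic, in the gas phase; both levels are run on one set of geometries, from B3LYP-D3(BJ)/def2-SVP; each reaction energy is taken between the separate, relaxed molecules of the two sides. The reaction energy of this step is -5.3 kcal/mol at B3LYP-D3(BJ)/def2-SVP, -1.7 kcal/mol at ωB97M-V/def2-TZVP: a shift of +3.6 kcal/mol. Within the class, over 117 counted steps, the shift has its median at +2.7 kcal/mol; +2.3 kcal/mol to +3.5 kcal/mol holds eight of ten; this step, one of those counted, lies over that span. For a further step of this class, its reaction energy at B3LYP-D3(BJ)/def2-SVP plus 2.7 kcal/mol stands for the one at ωB97M-V/def2-TZVP, usually to within 0.8 kcal/mol, as far as that span reaches from the median; that margin is on the change of level alone. For this step the rule yields -5.3 kcal/mol plus 2.7 kcal/mol, that is -2.6 kcal/mol, where ωB97M-V/def2-TZVP gives -1.7 kcal/mol; the difference, 0.9 kcal/mol, is outside the margin.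

How often such an estimate holds was counted on some computed cases of the class; for further cases it may hold less often.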